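The bonds to be made and broken are named by the atom labels of this reaction: `CCOC(=O)[C:1]1=[CH:2][C@H:5]2[C:9](=O)[O:6][C@@H:3]1[C:4](C(F)(F)F)=[CH:8]2>>O=[C:9]=[O:6].CCOC(=O)[c:1]1[cH:3][c:4](C(F)(F)F)[cH:8][cH:5][cH:2]1`.

The step drawn here, read from left to right, is a retro-Diels-Alder loss of carbon dioxide from the bicyclic adduct of a 2-pyrone and an alkyne.

Which bonds are gone on the product side? C5-C9 and C3-O6 break.

Which bonds are new? No bond joins two atoms that stand apart in the reactant. O6-C9, a single bond on the left, rises to a double bond on the right, and this pair of atoms is part of the carbon dioxide among the products.

What is the molecule on the left? It is a bicyclic lactone with C3 and C5 as its bridgeheads, each carrying one hydrogen. Three bridges link them: C1 and C2, joined by a double bond; C4 and C8, joined by a double bond; and O6 and C9, the lactone link, in which C9 is a carbonyl carbon. The ethyl ester group stands on C1 and the trifluoromethyl group on C4, while C2 and C8 carry one hydrogen each.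

What are the molecules on the right? Carbon dioxide is C9 with two oxygen atoms, O6 and the former carbonyl oxygen. The other product is an ethyl benzoate with a trifluoromethyl group in the meta position: C3 stands between C1, with the ester group, and C4, with the trifluoromethyl group. C2-C1 and C8-C4, the double bonds of the reactant, are bonds of the benzene ring here, beside C5-C2, C5-C8, C3-C1 and C4-C3.

Each reaction energy is taken between the separate, relaxed molecules of the two sides; the energies are electronic, in the gas phase; one set of geometries, optimised at B3LYP-D3(BJ)/def2-SVP, serves both levels.

From M06-2X/def2-TZVP to ωB97M-V/def2-TZVP this step's reaction energy goes from -47.7 kcal/mol to -44.7 kcal/mol; that is a shift of +3.0 kcal/mol.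

Among the 367 steps counted for this class, the median shift is +2.7 kcal/mol, with eight of ten between +2.4 kcal/mol and +3.2 kcal/mol; among those counted, this step lies inside that span.

Given a further step of the class, add 2.7 kcal/mol to the value at M06-2X/def2-TZVP, and the result estimates its reaction energy at ωB97M-V/def2-TZVP, allowing 0.5 kcal/mol, that span's farthest reach from its median; what the margin covers is the shift's spread among the counted steps, not the error of either level.

For this step the rule yields -47.7 kcal/mol plus 2.7 kcal/mol, that is -45.0 kcal/mol; at ωB97M-V/def2-TZVP the calculation gives -44.7 kcal/mol; 0.3 kcal/mol apart, inside the margin.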